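`CC[C:4]#[N+:8][CH2-:9].CC(C)(C)[C:6]#[CH:3]>>CC[C:4]1=[N:8][CH2:9][C:6](C(C)(C)C)=[CH:3]1`

`CC[C:4]#[N+:8][CH2-:9].COc1ccc([C:6]#[CH:3])cc1>>CC[C:4]1=[N:8][CH2:9][C:6](c2ccc(OC)cc2)=[CH:3]1`

The two reactions drawn here belong to one class: read from left to right, each is a 1,3-dipolar cycloaddition of a nitrile ylide to an alkyne.

Single change between the two structures: the group on C6. The tert-butyl member carries a tert-butyl group there. The 4-methoxyphenyl member carries a benzene ring bonded to C6 through one ring carbon, with a methoxy group on the ring carbon opposite. Everything else in the two drawings is identical.

Same nitrile ylide in both members, a chain of three atoms: C4, N8, C9. C4 carries an ethyl group and is triple-bonded to N8, N8 has the formal plus charge, and C9 is a methylene end with the formal minus charge. The alkyne is terminal in both: C3 carries a hydrogen, C6 carries the varied group, and the triple bond is C3-C6.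

Two bonds form, the same in both members: C4-C3 and C9-C6. No bond breaks as drawn. C3-C6 is drawn as a double bond in the product, and the link between C4 and N8 is drawn double there too.

Position of the varied group, for later: directly on C6, an atom that takes on a new bond, with C3 as its neighbour.

Each product is a five-membered ring of one nitrogen and four carbons, with two double bonds. In that ring, the ethyl group is on C4, the varied group is on C6, and C9 is the methylene.

A gap is called only where it is larger than 1.0 kcal/mol; both levels use one set of geometries, optimised at B3LYP-D3(BJ)/def2-SVP; a barrier means, for both members, the height above the separated molecules; all barriers here are electronic energies in the gas phase.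

At B3LYP-D3(BJ)/def2-SVP the barrier is 7.3 kcal/mol for the tert-butyl member and 5.7 kcal/mol for the 4-methoxyphenyl member, a gap of 1.6 kcal/mol with the 4-methoxyphenyl member as the lower.

At ωB97M-V/def2-TZVP, the tert-butyl member has a barrier of 10.1 kcal/mol and the 4-methoxyphenyl member one of 8.8 kcal/mol, a gap of 1.3 kcal/mol with the 4-methoxyphenyl member as the lower.

The tert-butyl member's barrier moves by +2.8 kcal/mol from B3LYP-D3(BJ)/def2-SVP to ωB97M-V/def2-TZVP, the 4-methoxyphenyl member's by +3.1 kcal/mol; the 4-methoxyphenyl member's barrier less the tert-butyl member's makes a gap of -1.6 kcal/mol before the change and of -1.3 kcal/mol after, a move of 0.3 kcal/mol.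

Across 136 counted pairs of 153 reactions in this class, a barrier's move has a median size of 2.8 kcal/mol, a gap's move one of 0.5 kcal/mol, and eight of ten gaps move by no more than 0.7 kcal/mol; counted over the 99 pairs whose gap is called at B3LYP-D3(BJ)/def2-SVP: the same order at ωB97M-V/def2-TZVP in 71, the other order in none, too close to call in 28; the count takes in this pair too.

Should a further pair of this class come up, take the gap at B3LYP-D3(BJ)/def2-SVP as the estimate of the gap at ωB97M-V/def2-TZVP, usually to within 0.7 kcal/mol; a single barrier is another matter: its median move, 2.8 kcal/mol, is at least twice the gap's, 0.5 kcal/mol; how true either level is lies outside these numbers.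

Here the gap moves by 0.3 kcal/mol, which is within the allowance of 0.7 kcal/mol; and the order stands: the lower barrier is the 4-methoxyphenyl member's at B3LYP-D3(BJ)/def2-SVP and at ωB97M-V/def2-TZVP.

How often such an estimate holds was counted on some computed cases of the class; for further cases it may hold less often.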